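Student: How far does the barrier of this cycloaddition depend on the level at which its energy is taken?

Tutor: Start with the bonds, read from `Cl[C:2]#[N+:8][O-:5].O=C1C=CC(=O)[CH:3]=[C:7]1Cl>>O=C1C=CC(=O)[C@@H:3]2[C:2](Cl)=[N:8][O:5][C@:7]12Cl`. C2-C3 forms and O5-C7 forms. C2 is the chlorine-bearing carbon of `[O-:5][N+:8]#[C:2]Cl`, and O5 is the oxygen at its other end, with N8 between them. C3 and C7 are the two carbons of the chlorinated double bond in `O=C1C=CC(=O)[C:7](Cl)=[CH:3]1`; C3 carries a hydrogen and C7 carries the chlorine. In the drawn structures C2-N8 drops to a double bond, and C3-C7 drops to a single bond. At the saddle point the reacting atoms form a ring of five atoms. The product is `O=C1C=CC(=O)[C@@]2(Cl)ON=C(Cl)[C@@H]12`.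

The saddle point and the minima on both sides were optimised once; every other level is a single point on those geometries. Two things are open. How high is the barrier at each level? By how much does each level differ from the geometry's own? For the energies, the level is B3LYP-D3(BJ)/def2-SVP in the gas phase and the energies are given in electronic energy, unless something else is named; a barrier is counted from the separated molecules.

At the geometry's own level the saddle point has a 1.6 kcal/mol barrier in electronic energy above the separated molecules at B3LYP-D3(BJ)/def2-SVP in the gas phase. Next come the two levels that carry no dispersion term. One of them yields an 8.6 kcal/mol barrier in electronic energy above the separated molecules at B3LYP/6-31G(d)//B3LYP-D3(BJ)/def2-SVP in the gas phase. The other yields a 10.2 kcal/mol barrier in electronic energy above the separated molecules at B3LYP/def2-SVP//B3LYP-D3(BJ)/def2-SVP in the gas phase. With the dispersion term kept, a further single point leads to a 4.5 kcal/mol barrier in electronic energy above the separated molecules at B3LYP-D3(BJ)/def2-TZVP//B3LYP-D3(BJ)/def2-SVP in the gas phase. Two levels remain. The calculation finds a 6.0 kcal/mol barrier in electronic energy above the separated molecules at M06-2X/6-31G(d)//B3LYP-D3(BJ)/def2-SVP in the gas phase. The remaining single point comes to a 4.6 kcal/mol barrier in electronic energy above the separated molecules at PBE0-D3(BJ)/def2-TZVP//B3LYP-D3(BJ)/def2-SVP in the gas phase.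

Now the shifts against the geometry's own level, in the same order. In electronic energy in the gas phase, the change from B3LYP-D3(BJ)/def2-SVP to B3LYP/6-31G(d)//B3LYP-D3(BJ)/def2-SVP raises the barrier, counted from the separated molecules, by 7.0 kcal/mol. As for the dispersion term itself, at B3LYP-D3(BJ)/def2-SVP, in electronic energy, the D3(BJ) dispersion term lowers the barrier, counted from the separated molecules, by 8.6 kcal/mol. In electronic energy in the gas phase, the change from B3LYP-D3(BJ)/def2-SVP to B3LYP-D3(BJ)/def2-TZVP//B3LYP-D3(BJ)/def2-SVP raises the barrier, counted from the separated molecules, by 2.9 kcal/mol. In electronic energy in the gas phase, the change from B3LYP-D3(BJ)/def2-SVP to M06-2X/6-31G(d)//B3LYP-D3(BJ)/def2-SVP raises the barrier, counted from the separated molecules, by 4.4 kcal/mol. In electronic energy in the gas phase, the change from B3LYP-D3(BJ)/def2-SVP to PBE0-D3(BJ)/def2-TZVP//B3LYP-D3(BJ)/def2-SVP raises the barrier, counted from the separated molecules, by 2.9 kcal/mol.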